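`Cl[C:3]1=[CH:6]C[CH:5]=[CH:7]1.FC(F)(F)[CH:4]=[O:9]`

Six atoms make up the ring in which the bonds change: C6, C3, C7 and C5 of the chlorinated diene `Cl[C:3]1=[CH:6]C[CH:5]=[CH:7]1`, and C4 and O9 of an aldehyde. Two bonds form, C6-C4 and C5-O9. Inside the diene, C3-C7 rises to a double bond, while C6-C3 drops to a single bond and C7-C5 drops to a single bond. In the aldehyde, C4-O9 drops to a single bond. Both saddle points are exo. The labelled reaction of one member reads `Cl[C:3]1=[CH:6]C[CH:5]=[CH:7]1.FC(F)(F)[CH:4]=[O:9]>>FC(F)(F)[C@@H:4]1[C@@H:6]2C[C@@H:5]([CH:7]=[C:3]2Cl)[O:9]1`, and that of the other `Cl[C:3]1=[CH:6]C[CH:5]=[CH:7]1.C[CH:4]=[O:9]>>C[C@H:4]1[C@H:6]2C[C@H:5]([CH:7]=[C:3]2Cl)[O:9]1`.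

The single change lies in the aldehyde: `[O:9]=[CH:4]C(F)(F)F` carries a trifluoromethyl group on C4, `C[CH:4]=[O:9]` a methyl group. C4 is itself an atom that takes up a new bond, and it is the direct neighbour of O9, which takes up the other one. What does the exchange do to the barrier? Which of the two new bonds responds to it at the saddle point, the one at C4 or the one at O9? What happens to the charge on C4?

For the energies, the level is ωB97M-V/def2-TZVP//B3LYP-D3(BJ)/def2-SVP in the gas phase and the energies are given in electronic energy, unless something else is named; a barrier is counted from the separated molecules. According to the calculation, going from the methyl member to the trifluoromethyl member lowers the barrier in electronic energy above the separated molecules at ωB97M-V/def2-TZVP//B3LYP-D3(BJ)/def2-SVP in the gas phase by 10.0 kcal/mol, from 21.4 kcal/mol to 11.4 kcal/mol.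

The transition states come next, and for them by bond order is meant the Wiberg bond order in the IAO basis, by charge the IAO charge, at B3LYP-D3(BJ)/def2-SVP. The group stands on C4. The bond to ask about at the outset is C6-C4, taken with the charges on the other ring atoms: the two members are about the same in the C6-C4 distance, the charge on C6, the charge on C5 and the charge on O9, all at the transition state. The partner bond starts at O9, next to the varied position, and here C5-O9 at the transition state of the trifluoromethyl member, 2.23 Å, is longer than that bond at the transition state of the methyl member, 2.10 Å. How do the two new bonds stand to each other within each member? In the optimised structures, C6-C4 is further along than C5-O9 at the transition state of the trifluoromethyl member, and at the transition state of the methyl member, C5-O9 is less advanced than C6-C4. As for the place of the saddle point along the path, the transition state is central in both members. On the substituted carbon itself, the charge on C4 at the transition state of the methyl member, 0.17 e, is more positive than that at the transition state of the trifluoromethyl member, 0.11 e. At the end of the step, the reaction energy in electronic energy between the separate, relaxed molecules of the two sides at ωB97M-V/def2-TZVP//B3LYP-D3(BJ)/def2-SVP in the gas phase for the trifluoromethyl member, -20.8 kcal/mol, is lower than that for the methyl member, -11.6 kcal/mol. With the geometry's own functional, the barrier in electronic energy above the separated molecules at B3LYP-D3(BJ)/def2-SVP in the gas phase for the trifluoromethyl member, 6.2 kcal/mol, is lower than that for the methyl member, 17.6 kcal/mol.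

Which C5-O9 distance goes with which barrier in this pair? In this pair the lower barrier in electronic energy above the separated molecules at ωB97M-V/def2-TZVP//B3LYP-D3(BJ)/def2-SVP in the gas phase goes with the longer C5-O9 distance at the transition state.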